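Which bonds change in the step `Cl/[C:4](=[CH:2]/[C:1](c1ccccc1)=[CH2:5])[CH3:3]>>Cl[C:4](/[CH:2]=[C:1](/c1ccccc1)[CH3:5])=[CH2:3]`, how does it run along its path, and how high is its barrier?

The answer starts from the groups as drawn. On the left, C4 carries the chlorine and the methyl carbon C3, and H3 is one of the hydrogens of that methyl group. C4 is double-bonded to C2, which bears one hydrogen. C2 is joined to C1, which carries the phenyl group and is double-bonded to the methylene end C5. The chain runs C3, C4, C2, C1, C5, with H3 on the carbon at one end of it.

The step drawn here, read from left to right, is a [1,5]-sigmatropic hydrogen shift.

On the right, the former H3 stands on C5, which is a methyl carbon on C1, and C3 is a methylene end on C4. H3-C5 forms and H3-C3 breaks. C3-C4 rises to a double bond and C2-C1 rises to a double bond, while C4-C2 drops to a single bond and C1-C5 drops to a single bond. The chlorine stays on C4 and the phenyl group stays on C1.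

The forecaster reasoned that the two ends would lie close in energy because both would be conjugated dienes. The forecaster concluded that the transition state should lie near the middle of the path. The forecaster pictured the migrating hydrogen partly bonded to both end carbons at that point. The breaking bond and the forming bond should change together, with neither clearly leading. The forecaster expected a single smooth stage through one transition state. The forecaster also guessed a figure for the barrier.

For the numbers, the level is B3LYP-D3(BJ)/def2-SVP in the gas phase, the energies are given in electronic energy and a barrier is counted from the minimum at the reactant end of the path, unless something else is named. By bond order is meant the Wiberg bond order in the IAO basis.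

The bonds to read are H3-C5 and H3-C3: 4% of the way along the stretch of the path in which the bonds change, the electronic energy at B3LYP-D3(BJ)/def2-SVP in the gas phase lies 15.1 kcal/mol above the minimum at the reactant end of the path; H3-C5 measures 2.02 Å (bond order 0.05), H3-C3 measures 1.11 Å (0.88).

Where does the transition state lie? The transition state is reached at 50% of the stretch of the path in which the bonds change. The climb to it comes out as a 37.8 kcal/mol barrier at ωB97M-V/def2-TZVP//B3LYP-D3(BJ)/def2-SVP in the gas phase, in electronic energy, above the minimum at the reactant end of the path. Beside it stands a 33.0 kcal/mol barrier at B3LYP-D3(BJ)/def2-SVP in the gas phase, in electronic energy, above the minimum at the reactant end of the path. The blind forecast of 35.0 kcal/mol for the barrier in electronic energy above the minimum at the reactant end of the path at B3LYP-D3(BJ)/def2-SVP in the gas phase was 2.0 kcal/mol too high, which counts as a hit.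

How far along are H3-C3 and H3-C5 at the transition state? H3-C3 and H3-C5 are about equally far along at the transition state. On the sequence of the two bonds, the blind forecast that the two bonds would change together along the path is left without a verdict here. For the position of the saddle point, the blind forecast that the transition state would be central holds: at the transition state the two forming and breaking bonds stand, on average, at 50% of their change in bond order; under 40% counts as early and over 60% as late, so it is central; the per cent of the stretch measures something else, the place on the way. The blind forecast that the path would run in one stage holds: the path has a single stage.

Then the bonds to read are again H3-C5 and H3-C3: 75% of the way along the stretch of the path in which the bonds change, the electronic energy at B3LYP-D3(BJ)/def2-SVP in the gas phase lies 22.4 kcal/mol above the minimum at the reactant end of the path; H3-C5 measures 1.13 Å (bond order 0.82), H3-C3 measures 1.80 Å (0.12).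

The path goes on beyond the point at 75% of that stretch: the energy there is still 21.4 kcal/mol above the minimum at the product end of the path. The calculation gives a 1.0 kcal/mol reaction energy at B3LYP-D3(BJ)/def2-SVP in the gas phase, in electronic energy, between the minima at the two ends of the path.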